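Read the groups off `C/[C:3](=[N:7]\c1ccc(F)cc1)[O:4][c:9]1ccccc1>>C[C:3]([N:7](c1ccc(F)cc1)[c:9]1ccccc1)=[O:4]`, starting at the centre of the left-hand molecule. C3 carries a methyl group and stands between two heteroatoms, with a double bond to N7 and a single bond to O4. N7 carries a phenyl ring with a fluorine at the para position. O4 carries a plain phenyl ring, joined through its ring carbon C9. That ring has no substituent, and both ring neighbours of C9 are ordinary aromatic carbons bearing hydrogen. The starting material is one neutral molecule with no formal charge on any atom, and the drawing shows no second reaction partner.

The plain phenyl ring moves from oxygen to nitrogen within this molecule: the C9-O4 bond breaks and the C9-N7 bond forms. In the same step, O4-C3 rises to a double bond and C3-N7 drops to a single bond. The product is an amide, in which C3 now bears O4 as a carbonyl oxygen and N7 now bears two aromatic rings.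

We have computed 36 reactions of this reaction's class ourselves and counted them into a card (a summary in numbers, counted over reactions of one class); as drawn, each of them is a Chapman rearrangement; these reactions all start from an aryl or pyridin-2-yl N-methylimidate, a phenyl acetimidate with an aryl or furyl group on nitrogen, or phenyl N-(3-methoxyphenyl)formimidate, with a second aromatic ring on the imidoyl carbon, on the ring that shifts or on nitrogen. The setting: electronic energy, ωB97M-V/def2-TZVP//B3LYP-D3(BJ)/def2-SVP, the gas phase; a barrier is measured from the minimum at the reactant end of the path. From 39.4 kcal/mol to 44.5 kcal/mol run the middle eight tenths of the card's barriers; the median of all is 41.0 kcal/mol. How far the median of the others carries as an estimate, the members show: left out in turn and given it, they are missed by 1.8 kcal/mol on the mean; for 53% of them it lies within two kcal/mol. Left out in its turn, this reaction is given 40.8 kcal/mol. Computed, this reaction's barrier comes to 43.1 kcal/mol. The range of eight in ten of the card's barriers has this one inside it. Estimate and calculation lie 2.3 kcal/mol apart, the estimate too low; on the mean the card errs by 1.8 kcal/mol, so this miss is the larger. At the saddle point, eight of ten of the card's reactions show C9-N7 at 1.81 Å to 1.89 Å; estimate 1.83 Å, calculation 1.86 Å; eight of ten of the card's reactions show C9-O4 at 1.69 Å to 1.79 Å; estimate 1.70 Å, calculation 1.75 Å.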